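Consider the rearrangement `O=[C:1]1[C:2](=O)C[C:4](=[O:9])N[NH:7]1>>O=[C:1]=[N:7]N[C:4]1([OH:9])C[C:2]1=O`, in which a six-membered ring gives way to a three-membered one. How high is the barrier, and how long are C4-C2, O9-H7, C1-C2 and N7-H7 at the transition state? The convention for the answer is this: unless something else is named, an energy here is an electronic energy at B3LYP-D3/TZVP in the gas phase, and a barrier is counted from the reactant as the data set optimised it on its own. The energies are the RGD1 data set's own, at B3LYP-D3/TZVP; the set assigned the saddle point to this reaction with a trained classifier and reports no path followed from it at a DFT level; bond orders and charges are ours, at B3LYP-D3(BJ)/def2-SVP on the data set's geometries.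

The solution begins with the drawn structures. In the reactant `[O:9]=[C:4]1C[C:2](=O)[C:1](=O)[NH:7]N1`, the ring holds the two nitrogen atoms, three carbonyl carbons and one methylene group. C1 is a carbonyl carbon bonded to N7 and to C2. C2 is a ketone carbon joined through the methylene group to C4, and C4 bears O9 as a carbonyl oxygen. N7 carries H7. In the product `O=[C:1]=[N:7]N[C:4]1([OH:9])C[C:2]1=O`, C4-C2 forms, so C4, C2 and the methylene carbon make a three-membered ring. C1-C2 breaks, which leaves C1 attached to N7 alone within the skeleton. N7-C1 rises to a double bond, giving an isocyanate group that hangs from the other nitrogen. N7-H7 breaks and O9-H7 forms, and C4-O9 drops to a single bond, so C4 bears a hydroxyl group. The reacting atoms C1, C2, C4, O9, H7 and N7 form a ring of six atoms at the transition state.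

Three questions are to be answered: what distance separates C2 and C4 at the saddle point, what distance separates N7 and H7 there, and what the whole reorganisation costs.

On the carbon-carbon contact, the forecaster reasoned that bond breaking, bond making and hydrogen transfer would all be partial in the same transition state. It therefore expected C2 to stand well away from C4. The calculation gives a C4-C2 distance of 1.65 Å at the transition state, next to a C1-C2 distance of 2.72 Å. On that contact, the forecast of 2.05 Å for C4-C2 came out 0.40 Å too long.

On the hydrogen, the forecaster expected the transfer to be in progress, with N7-H7 stretched beyond a normal bond but unbroken. The calculation gives an N7-H7 distance of 1.08 Å and an O9-H7 distance of 1.74 Å. For the bond from nitrogen, the forecast of 1.30 Å for N7-H7 came out 0.22 Å too long.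

Bond orders put the same picture on a common scale; bond orders are Wiberg bond orders in the IAO basis and charges are IAO charges, at B3LYP-D3(BJ)/def2-SVP on the data set's geometries. For the two carbon-carbon bonds, C4-C2 stands at 73% of its change in bond order at the transition state, and C1-C2 stands at 89% of its change in bond order. For the two bonds to hydrogen, N7-H7 stands at 20% of its change in bond order, and O9-H7 stands at 18% of its change in bond order. Comparing skeleton and hydrogen directly, at the transition state, C4-C2 is further along than N7-H7, and at the transition state, O9-H7 is less advanced than C1-C2.

On the barrier, the forecaster thought that a bond between two carbonyl carbons should be weak and that the cumulated isocyanate should help the departing fragment. Against this it expected a cost from closing a three-membered ring with a ketone in it, from C4 becoming tetrahedral and giving up its amide conjugation, and from the hydrogen shift. The calculation gives a barrier of 116.5 kcal/mol in electronic energy at B3LYP-D3/TZVP in the gas phase (above the reactant as the data set optimised it on its own). On this quantity, the blind forecast of 58.0 kcal/mol for the barrier in electronic energy at B3LYP-D3/TZVP in the gas phase (above the reactant as the data set optimised it on its own) came out 58.5 kcal/mol too low. The product side enters through a reaction energy of 60.5 kcal/mol in electronic energy at B3LYP-D3/TZVP in the gas phase (between the molecules of the two sides, each as the data set optimised it on its own). The way back has a reverse barrier of 56.0 kcal/mol in electronic energy at B3LYP-D3/TZVP in the gas phase (above the product as the data set optimised it on its own).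

Answer: a barrier of 116.5 kcal/mol in electronic energy at B3LYP-D3/TZVP in the gas phase (above the reactant as the data set optimised it on its own); C4-C2 at 1.65 Å and O9-H7 at 1.74 Å and C1-C2 at 2.72 Å and N7-H7 at 1.08 Å at the transition state.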